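`[F:5][C:9][F:7].CC[C:1]#[C:6]OC`

What sits on these atoms? C9 carries two fluorines, F5 and F7, and nothing else. C1 carries an ethyl group and C6 a methoxy group, and these two carbons are joined by a triple bond. The reaction as drawn is `[F:5][C:9][F:7].CC[C:1]#[C:6]OC>>CC[C:1]1=[C:6](OC)[C@:9]1([F:5])[F:7]`. As drawn, from left to right, this step is an addition of a singlet carbene to an alkyne (a cyclopropene forms). Two bonds form, C9-C1 and C9-C6. The product as drawn holds a three-membered ring with a double bond in it, where the alkyne had its triple bond.

The forecaster pictured C9 as an electrophilic centre whose empty orbital would seek the pi electrons of the triple bond. Which carbon would it seek? The forecaster reasoned that the oxygen on C6 would push electron density through the triple bond onto C1, and that the ethyl group would add a little more there, though this second point is probably mistaken, since an alkyl group tends to push pi density towards the far carbon, here C6. It concluded that C9 would engage C1 first, with C9-C6 closing behind it. The forecaster judged the carbene highly reactive and the ring closure strongly exothermic, so the transition state should come early. The forecaster argued that the two fluorines would temper the carbene and that the methoxy-bearing alkyne would lower the barrier, and it guessed a figure for that barrier. It expected one saddle in a single stage, with no intermediate.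

All of that is still untested. C9, C1 and C6 now have to be followed along the computed path. What follows is electronic energy at B3LYP-D3(BJ)/def2-SVP in the gas phase wherever nothing else is named, with each barrier counted from the complex of the two partners. Charges are IAO charges and bond orders are Wiberg bond orders in the IAO basis.

How far apart are C9, C1 and C6 at the first point taken? At 3% of the stretch of the path in which the bonds change the electronic energy at B3LYP-D3(BJ)/def2-SVP in the gas phase is 1.3 kcal/mol above the complex of the two partners, with C9-C1 at 2.72 Å (bond order 0.10), C9-C6 at 2.54 Å (0.09).

Where along this stretch does the saddle stand? The transition state lies at 32% of the stretch of the path in which the bonds change. The blind forecast that the transition state would be early holds: the two forming bonds have made 27% of their change in bond order at the transition state, on average: by that measure (under 40% early, over 60% late) it is early; where it lies on the way, in per cent of the stretch, is another measure.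

And how high is that saddle? The calculation gives a barrier in electronic energy above the complex of the two partners at ωB97M-V/def2-TZVP//B3LYP-D3(BJ)/def2-SVP in the gas phase that comes to 7.4 kcal/mol. The path itself shows a barrier in electronic energy above the complex of the two partners at B3LYP-D3(BJ)/def2-SVP in the gas phase that comes to 3.7 kcal/mol. The blind forecast of 9.0 kcal/mol for the barrier in electronic energy above the complex of the two partners at B3LYP-D3(BJ)/def2-SVP in the gas phase lies 5.3 kcal/mol over the calculated value.

Do C9-C1 and C9-C6 keep pace, or does one run ahead? C9-C1 is half changed at 53% of the stretch of the path in which the bonds change, and C9-C6 is half changed at 43% of that stretch. On the sequence, the blind forecast that C9-C1 would change before C9-C6 along the path has the numbers leaning against it: they put C9-C6 ahead, though not by enough on every measure for a firm call.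

And at a point past the saddle, what do C9-C1 and C9-C6 show? At 75% of the stretch of the path in which the bonds change the electronic energy at B3LYP-D3(BJ)/def2-SVP in the gas phase is 13.7 kcal/mol below the complex of the two partners, with C9-C1 at 2.01 Å (bond order 0.67), C9-C6 at 1.44 Å (1.01). At 75% of that stretch the path is not yet at its end: the energy there lies 44.1 kcal/mol above the minimum at the product end of the path. The computed step has a -57.8 kcal/mol reaction energy in electronic energy between the minima at the two ends of the path at B3LYP-D3(BJ)/def2-SVP in the gas phase.

How many stages does the path have? The blind forecast that the path would run in one stage holds: the path runs in one stage.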